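For the step `C/[CH:6]=[CH:9]/[CH:3]=[CH:2]/Cl.Fc1cccc([CH:4]=[O:1])c1>>C[C@@H:6]1[CH:9]=[CH:3][C@H:2](Cl)[O:1][C@H:4]1c1cccc(F)c1`, how high is the barrier and what does the transition state look like?

The forecaster saw the structures, the bonds that change, the level and the medium; it saw no number of the calculation. As drawn, from left to right, this step is a hetero-Diels-Alder reaction of a diene with a heterodienophile. Partner A is `C/[CH:6]=[CH:9]/[CH:3]=[CH:2]/Cl`, which bears C2, C3, C6 and C9, and partner B is `[O:1]=[CH:4]c1cccc(F)c1`, which bears O1 and C4. Read off the drawing, C6-C4 and C2-O1 form, C4-O1 drops to a single bond, C6-C9 and C3-C2 drop to single bonds, and C9-C3 rises to a double bond. The six atoms C6, C9, C3, C2, O1 and C4 make up the ring of the product, which carries the chlorine on C2, the methyl group on C6 and the fluorinated aryl group on C4.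

The forecaster judged the electronic match to be poor. It reasoned that the carbonyl would be a reluctant partner and that neither molecule carried a strongly activating group. Without a Lewis acid the barrier should then be high. The forecaster reasoned that C4 would be the electrophilic site and that C6 would be the more nucleophilic end of the diene. The C6-C4 bond should therefore be well advanced at the transition state. Positive character should then gather across C9, C3 and C2, where the chlorine lone pairs would stabilise it. The forecaster concluded that C2-O1 could lag and stay considerably longer. It reasoned that the oxygen lone pairs would donate only late and that the oxygen would favour a long contact. The forecaster judged the degree of bond formation to be moderate, and it concluded that the transition state would be central.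

Now the calculation. Unless something else is named, barriers are counted from the separated molecules and given in electronic energy, in the gas phase, at ωB97M-V/def2-TZVP//B3LYP-D3(BJ)/def2-SVP. For the height of the climb, one set of structures, the saddle point and the minima on both sides as optimised at B3LYP-D3(BJ)/def2-SVP, gives a barrier in electronic energy above the separated molecules in the gas phase of 22.2 kcal/mol at B3LYP-D3(BJ)/def2-SVP, 20.0 kcal/mol at PBE0-D3(BJ)/def2-SVP, 25.7 kcal/mol at ωB97X-D/def2-SVP, 28.9 kcal/mol at ωB97X-D/def2-TZVP and 26.9 kcal/mol at ωB97M-V/def2-TZVP. The blind forecast of 29.0 kcal/mol for the barrier in electronic energy above the separated molecules at ωB97M-V/def2-TZVP//B3LYP-D3(BJ)/def2-SVP in the gas phase lies 2.1 kcal/mol over the calculated value. The step as a whole comes with a -28.2 kcal/mol reaction energy at ωB97M-V/def2-TZVP//B3LYP-D3(BJ)/def2-SVP in the gas phase, in electronic energy, between the separate, relaxed molecules of the two sides.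

What do the partners pay to reach the saddle point? The electronic distortion energy of partner B at B3LYP-D3(BJ)/def2-SVP in the gas phase, 14.5 kcal/mol, is smaller than that of partner A, 29.6 kcal/mol. Opposite that cost stands an electronic interaction energy of -22.0 kcal/mol between the two distorted partners at the transition state at B3LYP-D3(BJ)/def2-SVP in the gas phase. Turning to the frontier orbitals, the gap from the HOMO of partner B to the LUMO of partner A at B3LYP-D3(BJ)/def2-SVP, 6.3 eV, is larger than the gap from the HOMO of partner A to the LUMO of partner B at B3LYP-D3(BJ)/def2-SVP, 4.0 eV. Partner A brings the HOMO of partner A at -6.2 eV at B3LYP-D3(BJ)/def2-SVP and the LUMO of partner A at -1.0 eV at B3LYP-D3(BJ)/def2-SVP. Partner B brings the HOMO of partner B at -7.3 eV at B3LYP-D3(BJ)/def2-SVP and the LUMO of partner B at -2.1 eV at B3LYP-D3(BJ)/def2-SVP.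

At the saddle point the reacting atoms form a ring of six atoms, and the arrangement is exo. Take the carbon-carbon bond. The optimised structures have C6-C4 measuring 1.54 Å at the product end of the path and C6-C4 measuring 2.12 Å at the transition state. The forecast of 2.04 Å for C6-C4 is 0.08 Å shorter than the calculated value and counts as a hit. On the oxygen side, the path holds C2-O1 measuring 1.37 Å at the product end of the path and C2-O1 measuring 1.91 Å at the transition state. The forecast of 2.38 Å for C2-O1 is 0.47 Å longer than the calculated value. The guess that C2-O1 would stay considerably longer does not hold: at the transition state it is shorter than C6-C4.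

Charges are IAO charges and bond orders are Wiberg bond orders in the IAO basis, at B3LYP-D3(BJ)/def2-SVP. How far have the bonds come at that point? The bond order of C6-C4 at the transition state, 0.45, and that of C2-O1, 0.43, are about the same. C6-C4 stands at 46% of its change in bond order at the transition state, and C2-O1 stands at 41% of its change in bond order. The two forming bonds have made 43% of their change in bond order on average, with a synchronicity of 0.94 at the transition state. Inside partner A the structure shows a bond order of 1.48 for C9-C3 at the transition state, a bond order of 1.37 for C6-C9 and a bond order of 1.34 for C3-C2. Partner B shows a bond order of 1.37 for C4-O1. On the flow of charge between the partners, partner A has given up 0.23 e of charge at the transition state, and partner B has taken up 0.23 e of charge at the transition state. The blind forecast that the transition state would be central holds: this is a central transition state.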